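Study notes on one step, structures first: `c1cc(c(-c2nnn([CH2:5]C3CCC3)c2)cc1CCC)O.[N:8]1([O:7])C(=O)c2ccccc2C1=O>>n1n(cc(n1)-c1c(O)ccc(c1)CCC)[CH:5]C1CCC1.c1c2C([N:8](C(c2ccc1)=O)[OH:7])=O`.

First thought on these structures: the forecaster reasoned that the oxygen radical at O7 would pull H5 off the methylene carbon C5. In kind, the step is a hydrogen atom transfer to the phthalimide N-oxyl radical. Read off the drawing: C5 is joined to a triazole nitrogen and to the cyclobutyl ring, and O7 sits on N8 of the phthalimide. C5-H5 breaks and H5-O7 forms.

The forecaster reasoned that the new H5-O7 bond would be fairly weak, in the mistaken belief that the two acyl groups on N8 would stabilise the oxyl radical; in fact the nitrogen lone pair stabilises it, and the acyl groups lessen that effect. It thought the ring nitrogen next to C5 would weaken C5-H5 less than an amine nitrogen would, since its lone pair would be tied up in the triazole. The forecaster expected the step to run uphill. The forecaster judged the oxyl radical to be electrophilic and to prefer hydridic carbon-hydrogen bonds. It reasoned that the electron-poor azole on C5 would partly oppose the charge shift toward oxygen, so polar assistance should be weak. The barrier should therefore sit somewhat above that of a benzylic or amine-adjacent position. The forecaster assumed that lost zero-point energy in the stretching mode would lower the barrier, and that a tight saddle point would add a small entropic cost. An uphill step should give a slightly product-like transition state. The forecaster pictured H5 moved well away from C5 and somewhat closer to O7.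

Now the calculation. Energies next: gas-phase free energy (low modes after Grimme, 298 K, 1 atm) is meant, measured from the partners' complex. Both geometries and energies are those of OrbMol v2 (a neural network potential). The potential was fitted to ωB97M-V/def2-TZVPD. Every electronic energy includes a correction from a small network trained on related steps at the potential's target DFT level.

How high is the step? The calculation returns an activation barrier of 23.8 kcal/mol. The blind forecast of 16.0 kcal/mol for the barrier ended up 7.8 kcal/mol too low. For the step as a whole, the computed figure is an energy of reaction of 10.3 kcal/mol, between the minima at either end, with the products together as one complex. A single conformer and arrangement of the partners was followed, and a lower one may exist.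

Now the geometry. The radical's own bond appears in the optimised structures with an N8-O7 separation of 1.25 Å at the reactant end, N8-O7 measuring 1.33 Å in the transition structure and N8-O7 measuring 1.36 Å at the product end. On the carbon side of the transfer, the structures show a C5-H5 distance of 1.09 Å at the reactant end of the path and C5-H5 measuring 1.34 Å at the saddle point. The guess of 1.34 Å for C5-H5 came out right to the printed digit. The oxygen side has H5-O7 of length 0.97 Å at the path's product end and H5-O7 measuring 1.19 Å at the transition state. The forecast of 1.20 Å for H5-O7 ended up 0.01 Å too long. The thermal terms stem from the potential without the correction.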